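The forecaster saw the structures, the bonds that change, the level and the medium, and it saw no number of the calculation. The reaction as drawn is `COC(=O)[C:5]1=[C:4](C)[CH2:7][O:3][C:6](=O)[CH2:2]1>>COC(=O)[C:5]([C:4](C)=[CH2:7])=[CH2:2].O=[C:6]=[O:3]`.

As drawn, from left to right, this step is a retro-hetero-Diels-Alder loss of carbon dioxide from a 3,6-dihydro-2-pyranone to a diene.

What can be read off the drawing? The reactant is a six-membered ring with one oxygen atom in it, and an ester group and a methyl group stand on the two ends of its carbon-carbon double bond. By the labels, the ester group sits on C5 and the methyl group on C4, while C6 is the carbonyl carbon of the ring, placed between O3 and C2. C2-C6 and C7-O3 break. C2-C5 and C4-C7 rise to double bonds, C5-C4 drops to a single bond, and O3-C6 gains double-bond character. Carbon dioxide leaves, and C2, C5, C4 and C7 remain as the chain of the diene.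

How high would a reader of these structures place the climb? The forecaster reasoned that the product diene would bring no special reward and that carbon dioxide would be the only driving force. It concluded that the barrier should stand above those of ring cleavages that do bring such a reward.

How far should the two breaking bonds stretch, and where on the path should the transition state lie? The forecaster reasoned, mistakenly, that the ester group on C5 would take up the charge developing at C2 as C2-C6 lengthened; C5 is the middle carbon of the allyl unit, so conjugation can carry such a charge to C4 but not into that ester group. It thought that the methyl group on C4 would support C7 and that O3 would accept negative charge readily as C7-O3 stretched. It assumed that the carbon-oxygen bond would be the weaker of the two. The forecaster expected both bonds to be clearly stretched with neither of them severed. It concluded that the transition state should be central.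

The height of the climb comes next. The level is PBE0-D3(BJ)/def2-TZVP//B3LYP-D3(BJ)/def2-SVP in the gas phase and the energies are given in electronic energy, unless something else is named; a barrier is counted from the reactant at its lowest located minimum. In the calculation, with the saddle point and the minima on both sides kept as optimised at B3LYP-D3(BJ)/def2-SVP, the barrier in electronic energy above the reactant at its lowest located minimum in the gas phase comes to 44.8 kcal/mol at B3LYP-D3(BJ)/def2-SVP, 41.7 kcal/mol at B3LYP-D3(BJ)/def2-TZVP, 52.0 kcal/mol at M06-2X/def2-TZVP, 50.5 kcal/mol at PBE0-D3(BJ)/def2-SVP and 47.8 kcal/mol at PBE0-D3(BJ)/def2-TZVP. The blind forecast of 38.0 kcal/mol for the barrier in electronic energy above the reactant at its lowest located minimum at PBE0-D3(BJ)/def2-TZVP//B3LYP-D3(BJ)/def2-SVP in the gas phase lies 9.8 kcal/mol under the calculated value.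

What of the step as a whole? The computed energies of the two sides give a reaction energy in electronic energy between the separate, relaxed molecules of the two sides at PBE0-D3(BJ)/def2-TZVP//B3LYP-D3(BJ)/def2-SVP in the gas phase that comes to 9.0 kcal/mol.

And what of a surrounding medium? Going from the gas phase to a conductor-like polarizable continuum model of acetonitrile at B3LYP-D3(BJ)/def2-SVP, in electronic energy, lowers the barrier, counted from the reactant at its lowest located minimum, by 1.4 kcal/mol. Going from the gas phase to the SMD (solvation model based on density) continuum model of toluene at B3LYP-D3(BJ)/def2-SVP, in electronic energy, moves the barrier, counted from the reactant at its lowest located minimum, by 0.1 kcal/mol, which counts as about the same.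

Now the two breaking bonds, one at a time, beginning with the carbon-carbon bond. The optimised structures have C2-C6 measuring 1.52 Å at the reactant end of the path and C2-C6 measuring 1.77 Å at the transition state. The forecast of 2.25 Å for C2-C6 is 0.48 Å longer than the calculated value.

The carbon-oxygen bond is the next question. Along the same path the calculation traces C7-O3 measuring 1.42 Å at the reactant end of the path and C7-O3 measuring 2.20 Å at the transition state. The forecast of 2.10 Å for C7-O3 is 0.10 Å shorter than the calculated value and counts as a hit.

Which motion carries the molecule across the pass? The computed vibrations contain a single imaginary frequency of 563i cm-1. C2-C6 makes up 64% of the stretching of the two breaking bonds in the imaginary mode. C7-O3 makes up 36% of the stretching of the two breaking bonds in the imaginary mode.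

How far has each bond come in electronic terms? By bond order is meant the Wiberg bond order in the IAO basis, by charge the IAO charge, at B3LYP-D3(BJ)/def2-SVP. For the two breaking bonds, the bond order of C2-C6 at the transition state, 0.60, is larger than that of C7-O3, 0.28. Around the ring the computed values are a C2-C5 bond order of 1.28 at the transition state, a C4-C7 bond order of 1.47 and an O3-C6 bond order of 1.52. The double bond of the drawn ring carries a C5-C4 bond order of 1.34.

What do these values mean for the progress of the step? C2-C6 has made 38% of its change in bond order, and C7-O3 has made 70% of its change in bond order. Along the path C7-O3 changes before C2-C6, and along the path the bonds change in one stage. On average the two breaking bonds stand at 54% of their change in bond order at the transition state. The blind forecast that the transition state would be central holds: this is a central transition state.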